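`C[C:4](=O)[O:5]/[CH:9]=[CH:6]\[C:7](c1ccccn1)=[O:3]>>C[C:4](=O)[O:3]/[C:7](c1ccccn1)=[CH:6]\[CH:9]=[O:5]`

`CC[C:7](=[O:3])/[CH:6]=[CH:9]\[O:5][C:4](C)=O>>CC/[C:7]([O:3][C:4](C)=O)=[CH:6]/[CH:9]=[O:5]`

Read from left to right, both reactions drawn here are of one class: each is a 1,5-shift of an acyl group between the two oxygens of an enol ester of a 1,3-dicarbonyl compound.

Same in both: an acetyl group, C4 with its methyl and its carbonyl oxygen, sits on O5, and O5 sits on the vinyl carbon C9. C9 is double-bonded to C6, and C6 carries the ketone carbon C7 with its oxygen O3. Each reactant is an enol acetate with a ketone at the other end of the three-carbon chain C9, C6, C7.

In both reactions O3-C4 forms and O5-C4 breaks. Along the chain, C9-O5 rises to a double bond, C6-C9 drops to a single bond, C7-C6 rises to a double bond, and O3-C7 drops to a single bond.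

The one group that differs sits on C7. The 2-pyridyl member has a pyridine ring there, joined through the ring carbon next to its nitrogen; the ethyl member has a two-carbon chain. C7 is an end of neither the forming bond nor the breaking one. It is the direct neighbour of O3, the atom that takes up the acetyl group.

Each product is again an enol acetate: O3 now carries the acetyl group, C7 is double-bonded to C6 and still bears its group, and C9 is an aldehyde carbon with O5 as its carbonyl oxygen.

All barriers here are electronic energies from one level, B3LYP-D3(BJ)/def2-SVP; the geometries come from the gas phase for both media; for either member a barrier is the height above the reactant at its lowest located minimum; gaps of 1.0 kcal/mol or less are left uncalled.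

For the 2-pyridyl member the barrier in the gas phase is 14.4 kcal/mol, for the ethyl member it is 15.5 kcal/mol: the 2-pyridyl member has the lower barrier, by 1.1 kcal/mol.

The 2-pyridyl member's barrier stands at 15.5 kcal/mol and the ethyl member's at 16.8 kcal/mol in a conductor-like polarizable continuum model of acetonitrile: the two lie 1.3 kcal/mol apart, and the 2-pyridyl member has the lower barrier.

From the gas phase to the conductor-like model of acetonitrile the 2-pyridyl member's barrier moves by +1.1 kcal/mol and the ethyl member's by +1.3 kcal/mol; the ethyl member's barrier less the 2-pyridyl member's makes a gap of +1.1 kcal/mol before the change and of +1.3 kcal/mol after, a move of 0.2 kcal/mol.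

For the 311 pairs counted in this class, which 235 reactions make up, barriers move by 0.5 kcal/mol in the median, gaps by 0.3 kcal/mol, each taken without its sign; in eight of ten pairs the gap moves by 0.8 kcal/mol at most; 175 of the pairs have a gap that is called in the gas phase: in the conductor-like model of acetonitrile the order is kept in 149 of these, turned round in none and too close to call in 26; this pair is among those counted.

For a further pair of this class, what the gap is in the gas phase serves as the estimate in the conductor-like model of acetonitrile, and eight of ten stay within 0.8 kcal/mol of that; a single barrier moves further, though by less than twice as much: 0.5 kcal/mol in the median against 0.3 kcal/mol; none of these numbers says how accurate the continuum model is.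

For this pair the gap's move is 0.2 kcal/mol: within the 0.8 kcal/mol that covers eight cases of ten; and the order stands: the lower barrier is the 2-pyridyl member's in the gas phase and in the conductor-like model of acetonitrile.

How often such an estimate holds was counted on some computed cases of the class; for further cases it may hold less often.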